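`CS[C:2](=[S:3])[O:6][C@H:4](C(=O)C(F)(F)F)[CH3:1]`

The ring of atoms in which the bonds change has six members at the saddle point, S3, C2, O6, C4, C1 and H1, and the reaction as drawn carries these labels, except the hydrogen's: `CS[C:2](=[S:3])[O:6][C@H:4](C(=O)C(F)(F)F)[CH3:1]>>CS[C:2]([SH:3])=[O:6].O=C(C(F)(F)F)[CH:4]=[CH2:1]`

The step drawn here, read from left to right, is a Chugaev elimination.

What is the starting molecule? The reactant `CS[C:2](=[S:3])[O:6][C@@H:4]([CH3:1])C(=O)C(F)(F)F` is a dithiocarbonate. C2 has three neighbours: S3 by a double bond, O6 by a single bond, and the sulfur of a methylthio group by a single bond. O6 links C2 to C4.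

What sits at the two carbons of the alkyl side? C4 is a stereocentre. It bears O6, one hydrogen, C1 and the carbonyl carbon of a trifluoroacetyl group. C1 is a methyl carbon, and H1 is one of its three hydrogens.

Which bonds are lost and which is new? Two bonds break and one forms. H1-C1 breaks. C4-O6 breaks. H1-S3 forms.

Which bonds change their order? Three do. C1-C4 rises to a double bond. O6-C2 rises to a double bond. C2-S3 drops to a single bond. The methylthio group and the trifluoroacetyl group take part in none of these changes as drawn.

What stands on the right? Two molecules. One is the trifluoromethyl vinyl ketone `[CH2:1]=[CH:4]C(=O)C(F)(F)F`, with a new alkene: C4 now bears the trifluoroacetyl carbonyl and one hydrogen, C1 two hydrogens, and the stereocentre is gone. The other is `CS[C:2](=[O:6])[SH:3]`, with a new carbonyl at C2 and a new thiol group at S3.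

In this class one molecule passes through the saddle point; level, geometries and harmonic frequencies: B3LYP-D3(BJ)/def2-SVP, gas phase; both barriers count from the reactant at its lowest located minimum. The energy that vibrations keep at absolute zero, the zero-point energy, differs between starting point and saddle point: that difference is added. This reaction's barrier: 35.9 kcal/mol in electronic energy, 32.5 kcal/mol with zero-point energy; the correction is -3.4 kcal/mol. In the 109 reactions counted for this class the median correction is -4.5 kcal/mol, four in five from -5.2 kcal/mol to -3.6 kcal/mol. A margin of 0.9 kcal/mol around the electronic barrier less 4.5 kcal/mol took in at least four in five of these reactions: keep it for a further reaction. Here: 35.9 kcal/mol less 4.5 kcal/mol leaves 31.4 kcal/mol, against 32.5 kcal/mol computed: 1.1 kcal/mol apart, outside the margin. B3LYP-D3(BJ)/def2-SVP puts this step's electronic barrier too low: on the same geometries ωB97M-V/def2-TZVP gives 43.8 kcal/mol.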